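Here is the molecule for your file: `Cc1o[n:9][c:5](-[c:7]2[c:3]([CH3:1])ccc[c:4]2[CH3:8])[c:2]1[NH:6]C(=O)OCc1c(F)cccc1Cl`

Start at the far end, at the benzene ring with a fluorine and a chlorine flanking its point of attachment. A methylene carbon leads through an oxygen to the carbonyl of a carbamate, and the carbamate nitrogen, which carries H6, sits on C2 of a five-membered isoxazole ring. The ring oxygen lies beside N9, and a methyl group sits on the carbon next to that oxygen. C2 is bonded to C5, and C5 is bonded to N9 and to C7 of a second benzene ring. C7-C5 is the moving part. What happens here is the passage of two joined aromatic rings through a common plane. Of the four atoms beside the axis, C2 bears a nitrogen substituent, N9 is bare, C3 bears a methyl group and C4 bears a methyl group. Going through the plane brings C3 past N9 and C4 past C2. A neural network potential named OrbMol v2 yielded geometries and energies.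

The forecaster pictured the aryl ring standing almost square to the isoxazole, with two ortho methyl groups leaving little to gain from conjugation, and the carbamate nitrogen and H6 leaning towards the ring face to pull the twist a little short of square. In the flat form the two edges looked very different to the forecaster: the methyl group on C3 met N9, which carries only a lone pair, and that contact seemed mild. The methyl group on C4 met C2 with its bulky carbamate nitrogen, and this was judged the main clash, partly eased if the carbamate rotated out of the isoxazole plane and leaned away. The forecaster also reasoned that a five-membered ring splays its outer bonds wider than a six-membered ring, holding the ortho groups further apart and pulling the barrier down. Bending at C5 and C7, some puckering and a little regained conjugation seemed likely to ease it further. Even so, a methyl group pressing on a substituted nitrogen while another met N9 looked costly, and the forecaster settled on a substantial barrier.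

Now for the calculated geometry, taken along the turn. At the start the twist about C7-C5 is about 70°, at the transition state 1°, at the end about 85°. The guess for the twist at the start, 80°, lay about 10° too wide. The potential was trained to match ωB97M-V/def2-TZVPD. The torsion C3-C7-C5-C2 measures 179° at the saddle. C7-C5 moves from 1.48 Å at the start to 1.51 Å in the transition state and to 1.48 Å at the end.

The atoms to watch from here are the hydrogens: H1 sits on the methyl group at C3, H8 on the methyl group at C4, and H6 on the carbamate nitrogen. Where C3 passes N9, the nearest approach is H1···N9 at 2.39 Å. On the edge where C4 faces C2, the closest contact at the saddle point is H8···H6 at 2.11 Å. The angle C4-C7-C5 runs from 120° through 123° at the saddle to 119°.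

Barriers start from the first minimum, in gas-phase electronic energy. The calculation shows a barrier of 18.5 kcal/mol. One starting conformer lies behind the barrier. For the barrier the forecast came to 15.0 kcal/mol, 3.5 kcal/mol too low. The end minus the start is 0.3 kcal/mol, too little to call one the lower. One ring is symmetric about the axis in the drawing, so a turn in the opposite sense brings equivalent atoms together; it was not computed.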